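Which bonds have to be made and broken in this step: `CN(C)C(=O)[C@:8]1(C)[CH2:1][O:7][C:6]1=O>>CN(C)C(=O)[C:8](C)=[C:6]=O.[CH2:1]=[O:7]`?

The step drawn here, read from left to right, is a [2+2] cycloreversion of a beta-lactone to a ketene and a carbonyl compound.

Two bonds break: C8-C1 and O7-C6. Two other bonds link the same atoms on both sides of the arrow and change their order: C8-C6 rises to a double bond, and C1-O7 rises to a double bond. These four bonds are the four sides of one ring, so let us read the reactant with that ring in view.

The reactant holds a four-membered ring in which C8 is joined to C1, C1 to O7, O7 to C6, and C6 back to C8. C1 is a methylene carbon with two hydrogens. O7 is the ring oxygen. C6 is the carbonyl carbon of the ring: it bears an unlabelled oxygen by a double bond, and that bond stands outside the list of changes. C8 is a stereocentre with four carbon neighbours: C1, C6, a methyl group and the carbonyl carbon of a dimethylamide group, whose nitrogen bears two methyl groups of its own. None of the bonds within the methyl group or the dimethylamide group changes as drawn, and no atom carries a formal charge in any of the three structures.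

The ring is gone in the products, which are two separate molecules. One is the ketene `C[C:8](=[C:6]=O)C(=O)N(C)C`, where the new double bond joins C8 to C6, and C8, no longer a stereocentre, bears the methyl group and the dimethylamide group. The other is formaldehyde `[CH2:1]=[O:7]`, with its new double bond between C1 and O7.

B3LYP-D3(BJ)/def2-SVP, gas phase, for energies, geometries and harmonic frequencies alike; in this class one molecule passes through the saddle point, and both barriers count from the reactant at its lowest located minimum. Vibrations keep half a quantum each even at absolute zero: the zero-point energy; its change on the way to the saddle point goes into the barrier. 57.9 kcal/mol in electronic energy, 54.0 kcal/mol with zero-point energy: a correction of -3.9 kcal/mol. 166 reactions counted for the class: a median correction of -3.0 kcal/mol, four in five between -3.5 kcal/mol and -2.6 kcal/mol. Taking 3.0 kcal/mol off the electronic barrier of each of these reactions gave the one with zero-point energy to within 0.5 kcal/mol in at least four cases in five: the margin to keep. What the median correction gives here, 54.9 kcal/mol, misses the computed 54.0 kcal/mol by 0.9 kcal/mol: outside the margin.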